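Bonds first, then, and here is the step I am working through: `[Pd:6]<-1([Br:1])([c:2]2cc(C(=S)NCc3cc(c(cc3)Cl)Cl)c(O)cc2)(<-[CH2:4]=[CH:3]1C(OC)=O)<-[P:5](C(C)(C)C)(C(C)(C)C)C>>[Pd:6]<-1<-2(<-[P:5](C(C)(C)C)(C(C)(C)C)C)([C@@H:3]([CH2:4][c:2]32cc(c(O)c[cH]13)C(NCc1cc(Cl)c(cc1)Cl)=S)C(OC)=O)[Br:1]`. As drawn, C2-C4 forms, Pd6-C4 breaks, Pd6-C2 loosens, Pd6-C3 goes from dative to single and C3-C4 drops from a double to a single bond. The step is an insertion of an alkene into a bond between palladium and an aryl carbon. Now the start, atom by atom, from my sketch of it. The aryl ring sits on Pd6 through C2, and the alkene C3-C4 sits on Pd6 side-on, with a methyl ester on C3 and nothing but hydrogens on C4. Behind structures and energies stands a neural network potential, OrbMol v2. The aryl ring also carries a hydroxyl group and a thioamide, and the thioamide nitrogen holds a dichlorobenzyl group. The ligands on Pd6 at the start include di-tert-butylmethylphosphine and bromide. At the end, C3 is a stereocentre carrying hydrogen, the ester, C4 and Pd6, and C4 links C3 to the aryl ring.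

The drawing leaves me with some questions. Which atoms sit across Pd6 from each other? At the start C2 stands across Pd6 from Br1, at the end C3 from P5; rearranged forms were not examined. Does the barrier include a turn of the alkene? The alkene starts in the plane of the other ligands, so no turn from an upright form is in the barrier. Where does the aryl ring go once C4 is bonded to C2? The ring that moved stays on Pd6 at the end, side-on through C2 and its neighbour.

Next comes the shape at the three points, starting with the carbon pair that ends up joined. C2-C4 comes to 1.98 Å at the transition state, against 2.70 Å before the step and 1.52 Å after the step. Then I look at the metal and the two carbons involved in that joining. Before the step Pd6-C2 is 2.01 Å, at the saddle point 2.11 Å, and before the step Pd6-C4 is 2.44 Å, at the transition state 2.35 Å, after the step 2.66 Å. After that, the old alkene gets its own line in my notes. Before the step C3-C4 is 1.35 Å, at the transition state 1.42 Å, after the step 1.52 Å, and at the transition state Pd6-C3 is 2.14 Å, after the step 2.06 Å. The remaining ligands finish the geometry. Pd6-P5 passes from 2.30 Å before the step to 2.35 Å in the transition state and to 2.43 Å after the step, and Pd6-Br1 is 2.54 Å before the step, 2.48 Å at the transition state and 2.45 Å after the step. The angle P5-Pd6-Br1 reads 94° in the transition state, against 95° before the step and 96° after the step.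

On to the energies, but the ground rules go down first. OrbMol v2 imitates ωB97M-V/def2-TZVPD; a small network trained at that level on similar steps corrected the electronic energies. I want these written beside the numbers every time I reread this page. Gas-phase electronic energy is meant, measured from the first minimum, unless said otherwise. The path crosses a saddle point 11.0 kcal/mol above the start in electronic energy and carries a barrier of 12.0 kcal/mol in free energy (298 K, one atmosphere, low modes after Grimme). One starting conformer lies behind the barrier. The second minimum sits 9.4 kcal/mol below the first in electronic energy. The end of the step faces a return barrier of 20.4 kcal/mol in electronic energy. The free energy of the step at 298 K comes to -8.4 kcal/mol. The correction enters the electronic energy only, and the thermal terms are the potential's own.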